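Which bonds change in the step `C[S@:5]([CH2:9][CH:2]=[CH2:8])=[N:4]C(=O)c1ccc([N+](=O)[O-])cc1>>C[S:5][N:4](C(=O)c1ccc([N+](=O)[O-])cc1)[CH2:8][CH:2]=[CH2:9]`, and how does the step stand within its class?

On the left, S5 carries three groups: a methyl group, the allyl chain through its methylene carbon C9, and N4, joined to S5 by a drawn double bond. N4 has one further neighbour, the carbonyl carbon of a benzoyl group with a nitro group para to the carbonyl. Next to C9 stands C2, which bears one hydrogen and is joined by a double bond to C8, the methylene end of the chain.

As drawn, from left to right, this step is a [2,3] rearrangement of an allyl sulfilimine to an N-allyl sulfenamide.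

The molecule on the left has a configuration marked at S5. In the sulfenamide on the right, S5 has two neighbours, the methyl group and N4, and carries no stereo mark. N4 there has three neighbours: S5, the carbonyl carbon and C8. The new bond on the product side is C8-N4, which forms between the nitrogen and the carbon that was the methylene end of the double bond. The bond that is gone is C9-S5, which breaks between the sulfur and the methylene carbon that held the chain. Within the chain, C8-C2 drops to a single bond and C2-C9 rises to a double bond. C9 is now the terminal methylene carbon, and C8 is a methylene carbon bonded to N4 and C2. The link between the sulfur and the nitrogen is drawn double on the left and single on the right.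

Electronic energies in the gas phase are used throughout; each reaction energy is taken between the reactant and the product, each at its lowest located minimum; both levels are run on one set of geometries, from B3LYP-D3(BJ)/def2-SVP. This step's reaction energy is -21.5 kcal/mol at B3LYP-D3(BJ)/def2-SVP and -13.8 kcal/mol at B3LYP-D3(BJ)/def2-TZVP: a shift of +7.7 kcal/mol. Among the 70 steps counted for this class, the median shift is +8.7 kcal/mol, with eight of ten between +7.9 kcal/mol and +9.6 kcal/mol; this step is among those counted and lies under that span. For a further step in this class, add 8.7 kcal/mol to its reaction energy at B3LYP-D3(BJ)/def2-SVP to estimate the one at B3LYP-D3(BJ)/def2-TZVP, with a margin of 0.9 kcal/mol, that span's farthest reach from its median; the margin tells how well the one level can stand in for the other in this class, not how accurate either is. Applied to this step, the rule turns -21.5 kcal/mol into -12.8 kcal/mol (plus 8.7 kcal/mol), where B3LYP-D3(BJ)/def2-TZVP gives -13.8 kcal/mol; the difference, 1.0 kcal/mol, is outside the margin; if the 8.7 kcal/mol is left out, the gap comes to 7.7 kcal/mol.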